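Both reactions start from the same three-nitrogen chain, `CC(=O)[N-:7]/[N+:1](C)=[N:9]/C(F)(F)F`. N7 carries the formal negative charge and an acetyl group, N1 in the middle carries the formal positive charge and a methyl group, and N9 carries a trifluoromethyl group. The partner is a terminal alkyne: `Cl[C:8]#[CH:5]` in the chloro member and `CS[C:8]#[CH:5]` in the methylthio member. In each alkyne, C5 bears hydrogen and C8 bears the group that varies. Drawn in full, the chloro reaction is `CC(=O)[N-:7]/[N+:1](C)=[N:9]/C(F)(F)F.Cl[C:8]#[CH:5]>>CC(=O)[N:7]1[N:1](C)[N:9](C(F)(F)F)[CH:5]=[C:8]1Cl`. N9 joins C5 and N7 joins C8, and these two new bonds close a ring of five atoms that holds N1. In the drawing, N9-N1 drops to a single bond, and C5-C8 goes from triple to double. The methylthio product, `CS[C:8]1=[CH:5][N:9](C(F)(F)F)[N:1](C)[N:7]1C(C)=O`, is the same ring with the methylthio group on C8. The one change therefore stands directly on an atom that gains a bond, and the groups on N7, N1 and N9 stay as they are.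

The forecaster reasoned that N7 would act as the nucleophilic end of the chain, and that N9 would be the electrophilic end under the pull of the trifluoromethyl group. The forecaster argued that a methylthio group would donate a lone pair into the triple bond and leave C8 electrophilic, a polarisation that should suit attack by N7 at C8 and by N9 at C5. It reasoned that sulfur would also raise the occupied frontier orbital of the alkyne. The forecaster judged that chlorine would be a weaker donor and a stronger inductive withdrawer, so charge-transfer stabilisation at the transition state should be weaker. The forecaster expected the methylthio alkyne to have the lower barrier, and it guessed a size for the gap.

Barriers are counted from the separated molecules; unless something else is named they are given in electronic energy, in the gas phase, at ωB97M-V/def2-TZVP//B3LYP-D3(BJ)/def2-SVP. The blind forecast that the methylthio member would have the lower barrier holds: the barrier in electronic energy above the separated molecules at ωB97M-V/def2-TZVP//B3LYP-D3(BJ)/def2-SVP in the gas phase for the methylthio member, 13.0 kcal/mol, is lower than that for the chloro member, 16.1 kcal/mol. For the size of the difference, the blind forecast of 2.5 kcal/mol for the gap by which the methylthio member would lie below the other, both barriers taken in electronic energy above the separated molecules at ωB97M-V/def2-TZVP//B3LYP-D3(BJ)/def2-SVP in the gas phase, came out 0.6 kcal/mol too small, which counts as a hit. Read from one member to the other, the barrier in electronic energy above the separated molecules at ωB97M-V/def2-TZVP//B3LYP-D3(BJ)/def2-SVP in the gas phase of the methylthio member lies 3.1 kcal/mol below that of the chloro member.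

Bond orders are Wiberg bond orders in the IAO basis, at B3LYP-D3(BJ)/def2-SVP. The varied group stands on C8. The bond to ask about now is N7-C8, which closes onto that carbon. The two members are about the same in the N7-C8 distance and the mean share of their change in bond order that the two forming bonds have made, all at the transition state. The other new bond, N9-C5, closes at the terminal carbon that bears hydrogen. There, N9-C5 at the transition state of the methylthio member, 2.05 Å, is shorter than that bond at the transition state of the chloro member, 2.11 Å. Within each member the two distances can be set beside each other: N9-C5 at the transition state of the chloro member, 2.11 Å, is shorter than N7-C8, 2.30 Å, and N7-C8 at the transition state of the methylthio member, 2.31 Å, is longer than N9-C5, 2.05 Å. How evenly the two bonds change is a further question, and here the synchronicity at the transition state of the chloro member, 0.85, is larger than that at the transition state of the methylthio member, 0.79. On the position of the saddle point along the path, the transition state is early in both members. As for where the step ends, the reaction energy in electronic energy between the separate, relaxed molecules of the two sides at ωB97M-V/def2-TZVP//B3LYP-D3(BJ)/def2-SVP in the gas phase for the chloro member, -64.3 kcal/mol, and that for the methylthio member, -65.1 kcal/mol, are about the same. For comparison, the barrier in electronic energy above the separated molecules at B3LYP-D3(BJ)/def2-SVP in the gas phase for the chloro member, 9.9 kcal/mol, is higher than that for the methylthio member, 6.7 kcal/mol.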